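`CC(C)(C)[SiH2:6][O:9]/[CH:4]=[CH:7]\[C:1](C)=[O:3]`

What does exchanging the tert-butyl group on Si6 for an ethyl group do to the barrier of the silyl shift from O9 to O3, and what does it do to the transition state?

In each reactant, `C[C:1](=[O:3])/[CH:7]=[CH:4]\[O:9][SiH2:6]C(C)(C)C` and `CC[SiH2:6][O:9]/[CH:4]=[CH:7]\[C:1](C)=[O:3]`, a chain runs from O9 through C4, C7 and C1 to O3, with Si6 on O9, a methyl group on C1 and two hydrogens on Si6. The varied group stands directly on Si6, the atom that changes partners in this step. O3-Si6 forms and O9-Si6 breaks in the same step. C1-C7 rises to a double bond, C4-O9 rises to a double bond, O3-C1 drops to a single bond and C7-C4 drops to a single bond.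

The forecaster reasoned that silicon would expand its coordination at the transition state and bridge both oxygens. It expected the alkyl group to press closer to O3 than in the tetrahedral reactant. A slender ethyl group should turn its outer carbon away. The three methyl groups of tert-butyl should meet O3 and the methyl group on C1 with no way around them. The forecaster judged that any electronic help from tert-butyl would be small beside this penalty. The forecaster concluded that the ethyl member would have the lower barrier and guessed the size of the gap as well.

What follows is electronic energy at ωB97M-V/def2-TZVP on geometries from B3LYP-D3(BJ)/def2-SVP in the gas phase wherever nothing else is named, with each barrier counted from the minimum at the reactant end of the path. On the order of the two barriers, the blind forecast that the ethyl member would have the lower barrier does not hold: the barrier in electronic energy above the minimum at the reactant end of the path at ωB97M-V/def2-TZVP//B3LYP-D3(BJ)/def2-SVP in the gas phase for the ethyl member, 5.9 kcal/mol, is higher than that for the tert-butyl member, 4.3 kcal/mol. In the calculation, the barrier in electronic energy above the minimum at the reactant end of the path at ωB97M-V/def2-TZVP//B3LYP-D3(BJ)/def2-SVP in the gas phase of the ethyl member lies 1.6 kcal/mol above that of the tert-butyl member. The blind forecast of 1.5 kcal/mol for the gap by which the ethyl member would lie below the other, both barriers taken in electronic energy above the minimum at the reactant end of the path at ωB97M-V/def2-TZVP//B3LYP-D3(BJ)/def2-SVP in the gas phase, came out 3.1 kcal/mol too large.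

For the transition states, the charges are IAO charges and the bond orders are of Wiberg's kind, in the IAO basis, at B3LYP-D3(BJ)/def2-SVP. Start at Si6, with the forming bond O3-Si6 and then the breaking bond O9-Si6. O3-Si6 at the transition state of the tert-butyl member, 1.91 Å, and O9-Si6, 1.92 Å, are about the same. O3-Si6 at the transition state of the ethyl member, 1.92 Å, and O9-Si6, 1.92 Å, are about the same. Set side by side, the two members are about the same in the O3-Si6 distance, the O9-Si6 distance, the charge on O3 and the charge on O9, all at the transition state. At Si6, the atom that carries the varied group, the charge on Si6 at the transition state of the tert-butyl member, 0.96 e, is more negative than that at the transition state of the ethyl member, 0.99 e. Along the path, the transition state is central in both members.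

The step ends in `C/[C:1](=[CH:7]/[CH:4]=[O:9])[O:3][SiH2:6]C(C)(C)C` and `CC[SiH2:6][O:3]/[C:1](C)=[CH:7]\[CH:4]=[O:9]`, with silicon on O3, and the reaction energy in electronic energy between the minima at the two ends of the path at ωB97M-V/def2-TZVP//B3LYP-D3(BJ)/def2-SVP in the gas phase for the tert-butyl member, 1.0 kcal/mol, and that for the ethyl member, 0.9 kcal/mol, are about the same.

The geometries supply one further pair of energies. The calculation also gives a barrier of 4.7 kcal/mol in electronic energy above the minimum at the reactant end of the path at B3LYP-D3(BJ)/def2-SVP in the gas phase for the tert-butyl member. Beside that stands a barrier of 5.9 kcal/mol in electronic energy above the minimum at the reactant end of the path at B3LYP-D3(BJ)/def2-SVP in the gas phase for the ethyl member.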